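The forecaster thought first of an insertion: carbon monoxide would have to wedge itself into a single bond between carbon and nitrogen with no metal to help.

What do the drawn structures show? The reactants are `[C-:1]#[O+:9]` and `C=[C:8](C(=O)O)[NH:4]N`, and the product is `C=[C:8](C(=O)O)[C:1](=[O:9])[NH:4]N`. In the reactant N4 is bonded to C8, the alkene carbon that also carries the carboxylic acid group. In the product C1 stands between them. C1-C8 forms, N4-C1 forms and N4-C8 breaks, and the three reacting atoms make a ring of three at the saddle point.

How high did the forecaster expect the barrier to be? The forecaster reasoned that C1 would have to take the nitrogen lone pair and give electrons to C8 at once. It reasoned that a three-membered arrangement would be costly and, mistakenly, that the bond to be broken would be reinforced by conjugation with the acid group; the nitrogen lone pair can delocalise into the alkene, but not into the acid group. The forecaster thought the donor ability of the hydrazine nitrogen and the pull of the acid group on C8 would moderate the barrier, but that the barrier would remain very high.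

Which lengths did it expect? The forecaster judged attack of nitrogen on C1 to be the easiest part, so N4-C1 should be largely formed at the saddle point. C1-C8 was expected to stand at a longer distance, as a bond roughly in the middle of its making.

What look did it expect for the transition state? The forecaster reasoned that an exothermic change would pull the saddle point toward the middle. With one new bond advanced, the other partly made and the breaking bond partly intact, it guessed a central transition state.

What geometry does the calculation give? The saddle point shows C1-C8 at 1.82 Å and N4-C1 at 1.58 Å and N4-C8 at 1.73 Å at the transition state.

How far have the bonds changed there? On what the words mean: the charges are IAO charges and the bond orders are of Wiberg's kind, in the IAO basis, at B3LYP-D3(BJ)/def2-SVP on the data set's geometries. The calculation gives a bond order of 0.53 for C1-C8 at the transition state, a bond order of 0.83 for N4-C1 and a bond order of 0.61 for N4-C8. In shares of the change: on average the three forming and breaking bonds stand at 57% of their change in bond order.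

What of the energies? On the convention: the level is B3LYP-D3/TZVP in the gas phase and the energies are given in electronic energy, unless something else is named; a barrier is counted from the separate reactants, each as the data set optimised it on its own. Bond orders and charges are ours, at B3LYP-D3(BJ)/def2-SVP on the geometries of the RGD1 data set; the energies are that set's own, at B3LYP-D3/TZVP; the set assigned the saddle point to this reaction with a trained classifier, and it reports no path followed from it at a DFT level. The calculation gives a barrier in electronic energy at B3LYP-D3/TZVP in the gas phase (above the separate reactants, each as the data set optimised it on its own) that comes to 74.1 kcal/mol. For the two sides it gives a -23.7 kcal/mol reaction energy in electronic energy at B3LYP-D3/TZVP in the gas phase (between the molecules of the two sides, each as the data set optimised it on its own). For the way back it gives a reverse barrier of 97.7 kcal/mol in electronic energy at B3LYP-D3/TZVP in the gas phase (above the product as the data set optimised it on its own).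

What became of the forecast, item by item? On the barrier: the blind forecast of 44.0 kcal/mol for the barrier in electronic energy at B3LYP-D3/TZVP in the gas phase (above the separate reactants, each as the data set optimised it on its own) was 30.1 kcal/mol too low.

On the carbon-carbon distance: the blind forecast of 2.05 Å for C1-C8 at the transition state was 0.23 Å too long.

On the nitrogen-carbon distance: the forecast of 1.55 Å for N4-C1 was 0.03 Å too short, which counts as a hit.

On the look of the saddle point: the blind forecast that the transition state would be central holds: the saddle point is central.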